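The reactant `C/[CH:2]=[C:9](/O)[C:4](O)(O)[CH:8]=O` has a methyl group on C2 and a hydroxyl group on C9, and a double bond joins these two carbons. Next to C9 stands C4, which bears two hydroxyl groups and the formyl carbon C8. The five carbons of the reactant form an unbranched chain: the methyl carbon, C2, C9, C4 and C8. In the product `C[C@@H:2]([CH:8]=O)[C:9](O)=[C:4](O)O`, C2 keeps its methyl group and its hydrogen and carries the formyl carbon C8, while C4 keeps its two hydroxyl groups and is joined to C9 by a double bond. The chain now branches at C2.

Read from one side to the other, the formyl group passes from C4 to C2. C8-C2 forms and C4-C8 breaks in the same step. C4-C9 rises to a double bond, and C9-C2 drops to a single bond. No hydrogen changes its place, and the three hydroxyl groups stay on their carbons. At the saddle point, the reacting atoms C2, C9, C4 and C8 form a ring of four atoms.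

The saddle point and the minima on both sides were optimised at B3LYP-D3(BJ)/def2-SVP, and every other level named here is a single point on those structures. How high is the barrier to this passage of the formyl group, and how far does the number differ from level to level? What reaction energy belongs to the two minima at each level?

The level is B3LYP-D3(BJ)/def2-SVP in the gas phase and the energies are given in electronic energy, unless something else is named; a barrier is counted from the minimum at the reactant end of the path. In the calculation, carrying C8 across from C4 to C2 costs a 40.7 kcal/mol barrier in electronic energy above the minimum at the reactant end of the path at B3LYP-D3(BJ)/def2-SVP in the gas phase. Next comes a 40.7 kcal/mol barrier in electronic energy above the minimum at the reactant end of the path at B3LYP/def2-SVP//B3LYP-D3(BJ)/def2-SVP in the gas phase. After it stands a 41.9 kcal/mol barrier in electronic energy above the minimum at the reactant end of the path at M06-2X/def2-TZVP//B3LYP-D3(BJ)/def2-SVP in the gas phase. The closing figure is a 42.3 kcal/mol barrier in electronic energy above the minimum at the reactant end of the path at ωB97M-V/def2-TZVP//B3LYP-D3(BJ)/def2-SVP in the gas phase.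

Now the two ends of the path. The optimised minima have a reaction energy in electronic energy between the minima at the two ends of the path at B3LYP-D3(BJ)/def2-SVP in the gas phase that comes to -3.8 kcal/mol. The opening single point returns a reaction energy in electronic energy between the minima at the two ends of the path at B3LYP/def2-SVP//B3LYP-D3(BJ)/def2-SVP in the gas phase that comes to -3.4 kcal/mol. The next has a reaction energy in electronic energy between the minima at the two ends of the path at M06-2X/def2-TZVP//B3LYP-D3(BJ)/def2-SVP in the gas phase that comes to -1.9 kcal/mol. The closing one has a reaction energy in electronic energy between the minima at the two ends of the path at ωB97M-V/def2-TZVP//B3LYP-D3(BJ)/def2-SVP in the gas phase that comes to -1.2 kcal/mol.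

Each barrier can now be set against the level of the optimisation, in the same sequence. The dispersion term comes up at the start: at B3LYP-D3(BJ)/def2-SVP, in electronic energy, the D3(BJ) dispersion term moves the barrier, counted from the minimum at the reactant end of the path, by 0.0 kcal/mol, which counts as about the same. For the first of the two remaining single points, in electronic energy in the gas phase, the change from B3LYP-D3(BJ)/def2-SVP to M06-2X/def2-TZVP//B3LYP-D3(BJ)/def2-SVP raises the barrier, counted from the minimum at the reactant end of the path, by 1.2 kcal/mol. For the second, in electronic energy in the gas phase, the change from B3LYP-D3(BJ)/def2-SVP to ωB97M-V/def2-TZVP//B3LYP-D3(BJ)/def2-SVP raises the barrier, counted from the minimum at the reactant end of the path, by 1.6 kcal/mol.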